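Which bonds have to be made, and which have to change, when these two molecules meet? Read the reaction as drawn with me: `c1coc(/[CH:5]=[CH:2]/[CH:7]=[CH2:6])c1.C1COC([CH:4]=[O:9])O1>>c1coc([C@H:5]2[CH:2]=[CH:7][CH2:6][O:9][C@@H:4]2C2OCCO2)c1`. You can see that C5 carries a five-membered ring with oxygen in it, and that C4 is the aldehyde carbon of the partner. Two bonds form. C5-C4 joins one end of the chain to the aldehyde carbon, and C6-O9 joins the methylene end to the aldehyde oxygen. Now look at the bonds already there. C5-C2 drops to a single bond. C7-C6 drops to a single bond, and so does C4-O9. C2-C7 rises to a double bond. Count around the product and you find a new ring of six atoms: C5, C2, C7, C6, O9 and C4.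

As drawn, from left to right, this step is a hetero-Diels-Alder reaction of a diene with a heterodienophile.

Where does the geometry come from? The saddle point and the minima on both sides were optimised at B3LYP-D3(BJ)/def2-SVP in the gas phase, and every other level you meet today is a single point on those geometries. At the saddle point the reacting atoms form a ring of six atoms, and its shape is exo. Two questions now stand open for you: how high is the barrier, and how far does that number differ from level to level?

Here the level is B3LYP-D3(BJ)/def2-SVP in the gas phase, energies are told in electronic energy and a barrier is measured from the separated molecules, save where something else is named.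

So, how high? The calculation finds a barrier that comes to 14.9 kcal/mol in electronic energy above the separated molecules at B3LYP-D3(BJ)/def2-SVP in the gas phase. What do you get if you keep that functional and change the basis set? You get a barrier that comes to 20.3 kcal/mol in electronic energy above the separated molecules at B3LYP-D3(BJ)/def2-TZVP//B3LYP-D3(BJ)/def2-SVP in the gas phase. Now take a level with another basis set, and you meet a barrier that comes to 24.8 kcal/mol in electronic energy above the separated molecules at B3LYP/6-31G(d)//B3LYP-D3(BJ)/def2-SVP in the gas phase. Keep that basis set, take another functional, and you have a barrier that comes to 16.0 kcal/mol in electronic energy above the separated molecules at M06-2X/6-31G(d)//B3LYP-D3(BJ)/def2-SVP in the gas phase. One level remains, another functional on the basis set you started from, and it gives a barrier that comes to 17.9 kcal/mol in electronic energy above the separated molecules at ωB97X-D/def2-SVP//B3LYP-D3(BJ)/def2-SVP in the gas phase.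

What about the far end of the path, where the product stands? For the whole step, you start from a reaction energy of -24.9 kcal/mol in electronic energy between the separate, relaxed molecules of the two sides at B3LYP-D3(BJ)/def2-SVP in the gas phase. In the same order of levels, the next entry is a reaction energy of -16.6 kcal/mol in electronic energy between the separate, relaxed molecules of the two sides at B3LYP-D3(BJ)/def2-TZVP//B3LYP-D3(BJ)/def2-SVP in the gas phase. Then you have a reaction energy of -15.2 kcal/mol in electronic energy between the separate, relaxed molecules of the two sides at B3LYP/6-31G(d)//B3LYP-D3(BJ)/def2-SVP in the gas phase. After it comes a reaction energy of -32.7 kcal/mol in electronic energy between the separate, relaxed molecules of the two sides at M06-2X/6-31G(d)//B3LYP-D3(BJ)/def2-SVP in the gas phase. The set closes with a reaction energy of -32.6 kcal/mol in electronic energy between the separate, relaxed molecules of the two sides at ωB97X-D/def2-SVP//B3LYP-D3(BJ)/def2-SVP in the gas phase.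

Now go back to the barriers, and hold each level against the one that found the geometry. How large is the shift for the change of basis set you met at the start? In electronic energy in the gas phase, the change from B3LYP-D3(BJ)/def2-SVP to B3LYP-D3(BJ)/def2-TZVP//B3LYP-D3(BJ)/def2-SVP raises the barrier, counted from the separated molecules, by 5.4 kcal/mol. And for the next level in the same order? In electronic energy in the gas phase, the change from B3LYP-D3(BJ)/def2-SVP to B3LYP/6-31G(d)//B3LYP-D3(BJ)/def2-SVP raises the barrier, counted from the separated molecules, by 9.9 kcal/mol. What do you find for the third? In electronic energy in the gas phase, the change from B3LYP-D3(BJ)/def2-SVP to M06-2X/6-31G(d)//B3LYP-D3(BJ)/def2-SVP raises the barrier, counted from the separated molecules, by 1.1 kcal/mol. And for the last one? In electronic energy in the gas phase, the change from B3LYP-D3(BJ)/def2-SVP to ωB97X-D/def2-SVP//B3LYP-D3(BJ)/def2-SVP raises the barrier, counted from the separated molecules, by 3.0 kcal/mol. Outside that comparison, ωB97M-V/def2-TZVP, which benchmarks usually find more accurate, gives this step a barrier of 20.5 kcal/mol and a reaction energy of -27.6 kcal/mol on the same geometries.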